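`C[C@H:5](c1ncco1)[OH:8].COC[CH:6]=[O:3]`

The carbinol carbon C5 of `C[C@@H:5]([OH:8])c1ncco1` carries a methyl group, an oxazole ring, the hydroxyl oxygen O8 and H5, while the aldehyde carbon C6 of `COC[CH:6]=[O:3]` carries a methoxymethyl group and the carbonyl oxygen O3. The reaction as drawn is `C[C@H:5](c1ncco1)[OH:8].COC[CH:6]=[O:3]>>C[C:5](c1ncco1)=[O:8].COC[CH2:6][OH:3]`. The step drawn here, read from left to right, is an uncatalysed transfer of two hydrogens from an alcohol to a carbonyl group. H5 moves from C5 to C6, and H8 moves from O8 to O3. The H5-C5 and O8-H8 bonds break, and the H5-C6 and H8-O3 bonds form. C5-O8 rises to a double bond, and C6-O3 drops to a single bond.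

From the structures, the forecaster reasoned that the step would be demanding. It expected H5 to leave a saturated carbon as a hydride and arrive at a carbonyl carbon that would be only weakly electrophilic. It pictured both hydrogens in flight at once with no catalyst to organize them. The forecaster judged that the oxazole ring and the methoxy group should help only slightly. The forecaster also reasoned that oxidizing a secondary alcohol should cost less than oxidizing a primary one. It expected the ketone carbonyl to be stabilized by the methyl group and the ring. The exchange should run downhill but not strongly, since both sides would have the same count and type of bonds.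

The setting, unless another is named: electronic energy, ωB97M-V/def2-TZVP//B3LYP-D3(BJ)/def2-SVP, the gas phase, with a barrier measured from the separated molecules. The calculation places the saddle point at a barrier of 27.1 kcal/mol above the separated molecules, in electronic energy at ωB97M-V/def2-TZVP//B3LYP-D3(BJ)/def2-SVP in the gas phase. The blind forecast of 42.0 kcal/mol for the barrier in electronic energy above the separated molecules at ωB97M-V/def2-TZVP//B3LYP-D3(BJ)/def2-SVP in the gas phase turned out 14.9 kcal/mol too high.

The next kind of energy brings in zero-point energy, with a barrier of 24.3 kcal/mol above the separated molecules, in electronic energy with zero-point energy at ωB97M-V/def2-TZVP//B3LYP-D3(BJ)/def2-SVP in the gas phase. Enthalpy gives a barrier of 23.7 kcal/mol above the separated molecules, in enthalpy at ωB97M-V/def2-TZVP//B3LYP-D3(BJ)/def2-SVP in the gas phase. Free energy then comes to a barrier of 36.6 kcal/mol above the separated molecules, in free energy (harmonic, 1 atm) at ωB97M-V/def2-TZVP//B3LYP-D3(BJ)/def2-SVP in the gas phase. The Grimme treatment of low modes yields a barrier of 37.7 kcal/mol above the separated molecules, in free energy (low modes after Grimme, 1 atm) at ωB97M-V/def2-TZVP//B3LYP-D3(BJ)/def2-SVP in the gas phase. A standard state for dissolved molecules fixes the reference concentration, conventionally unit molarity, at which each free energy is counted, in place of a reference gas pressure. On that footing the harmonic treatment yields a barrier of 34.7 kcal/mol above the separated molecules, in free energy (harmonic, 1 M) at ωB97M-V/def2-TZVP//B3LYP-D3(BJ)/def2-SVP in the gas phase. The Grimme treatment there comes to a barrier of 35.8 kcal/mol above the separated molecules, in free energy (low modes after Grimme, 1 M) at ωB97M-V/def2-TZVP//B3LYP-D3(BJ)/def2-SVP in the gas phase.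

Turning to the level of theory, level after level on the same structures (the saddle point and the minima on both sides, from B3LYP-D3(BJ)/def2-SVP), the barrier in electronic energy above the separated molecules in the gas phase reads 17.4 kcal/mol at B3LYP-D3(BJ)/def2-SVP, 25.3 kcal/mol at B3LYP/6-31G(d), 20.2 kcal/mol at B3LYP-D3(BJ)/6-31G(d), 15.5 kcal/mol at PBE0-D3(BJ)/def2-SVP and 27.1 kcal/mol at ωB97M-V/def2-TZVP. Shift by shift, with B3LYP-D3(BJ)/def2-SVP as the reference, B3LYP/6-31G(d)//B3LYP-D3(BJ)/def2-SVP gives a barrier, counted from the separated molecules, that is 7.9 kcal/mol higher, in electronic energy in the gas phase. Next, with B3LYP-D3(BJ)/def2-SVP as the reference, B3LYP-D3(BJ)/6-31G(d)//B3LYP-D3(BJ)/def2-SVP gives a barrier, counted from the separated molecules, that is 2.8 kcal/mol higher, in electronic energy in the gas phase. Last, with B3LYP-D3(BJ)/def2-SVP as the reference, PBE0-D3(BJ)/def2-SVP//B3LYP-D3(BJ)/def2-SVP gives a barrier, counted from the separated molecules, that is 1.9 kcal/mol lower, in electronic energy in the gas phase.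

Continuum solvent comes in at the end. At B3LYP-D3(BJ)/def2-SVP, in electronic energy, a conductor-like polarizable continuum model of acetonitrile in place of the gas phase raises the barrier, counted from the separated molecules, by 1.5 kcal/mol. At B3LYP-D3(BJ)/def2-SVP, in electronic energy, the SMD (solvation model based on density) continuum model of acetonitrile in place of the gas phase moves the barrier, counted from the separated molecules, by 0.9 kcal/mol: the two values count as about the same. For the other solvent, at B3LYP-D3(BJ)/def2-SVP, in electronic energy, a conductor-like polarizable continuum model of toluene in place of the gas phase moves the barrier, counted from the separated molecules, by 0.8 kcal/mol: the two values count as about the same. Its second model gives this: at B3LYP-D3(BJ)/def2-SVP, in electronic energy, the SMD (solvation model based on density) continuum model of toluene in place of the gas phase moves the barrier, counted from the separated molecules, by 0.6 kcal/mol: the two values count as about the same.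

The path ends in a reaction energy of -5.2 kcal/mol between the minima at the two ends of the path, in electronic energy at ωB97M-V/def2-TZVP//B3LYP-D3(BJ)/def2-SVP in the gas phase. Its end points also show a reaction energy of -6.9 kcal/mol between the minima at the two ends of the path, in electronic energy at B3LYP-D3(BJ)/def2-SVP in the gas phase. The separated molecules show a reaction energy of -5.3 kcal/mol between the separate, relaxed molecules of the two sides, in electronic energy at ωB97M-V/def2-TZVP//B3LYP-D3(BJ)/def2-SVP in the gas phase. The blind forecast of -5.0 kcal/mol for the reaction energy in electronic energy between the separate, relaxed molecules of the two sides at ωB97M-V/def2-TZVP//B3LYP-D3(BJ)/def2-SVP in the gas phase turned out 0.3 kcal/mol too high, which counts as a hit.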